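`CC(=O)[C:5]#[N+:7][O-:4].FC(F)(F)[N:9]=[CH2:3]`

Student: When one saddle point can be quoted with several numbers, which of them is the barrier?

Tutor: Let us start with the ring of five atoms in which the bonds change, C5, N7, O4, C3 and N9, and read it from the reaction as drawn: `CC(=O)[C:5]#[N+:7][O-:4].FC(F)(F)[N:9]=[CH2:3]>>CC(=O)[C:5]1=[N:7][O:4][CH2:3][N:9]1C(F)(F)F`. As drawn, from left to right, this step is a 1,3-dipolar cycloaddition of a nitrile oxide to an imine. On the left, C5 carries the acetyl group and is triply bonded to N7, which bears a formal positive charge, while O4 bears the formal negative charge. In the partner, N9 carries the trifluoromethyl group and is doubly bonded to the methylene carbon C3. On the right, both formal charges are gone. Two new bonds close the ring: C5-N9 and O4-C3. N9-C3 drops to a single bond, and C5-N7 drops to a double bond. That much stands in the structures. What they leave open is a set of questions. How high is the saddle point? How does its height read in one kind of energy and in the next? And from which starting point is it counted?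

We begin from the setting, unless another is named: electronic energy, ωB97M-V/def2-TZVP//B3LYP-D3(BJ)/def2-SVP, the gas phase, with a barrier measured from the separated molecules. Here the step has a 9.5 kcal/mol barrier at ωB97M-V/def2-TZVP//B3LYP-D3(BJ)/def2-SVP in the gas phase, in electronic energy, above the separated molecules. Each further kind of energy starts from this one and brings in another term. With zero-point vibration included, the step has a 10.5 kcal/mol barrier at ωB97M-V/def2-TZVP//B3LYP-D3(BJ)/def2-SVP in the gas phase, in electronic energy with zero-point energy, above the separated molecules. The enthalpy of activation is the heat taken up at constant pressure on going from the starting molecules to the saddle point. Counted that way, the step has a 9.9 kcal/mol barrier at ωB97M-V/def2-TZVP//B3LYP-D3(BJ)/def2-SVP in the gas phase, in enthalpy, above the separated molecules. Free energy comes next, and here the step stands at a 23.3 kcal/mol barrier at ωB97M-V/def2-TZVP//B3LYP-D3(BJ)/def2-SVP in the gas phase, in free energy (harmonic, 1 atm), above the separated molecules. Treating the low modes after Grimme gives a 24.1 kcal/mol barrier at ωB97M-V/def2-TZVP//B3LYP-D3(BJ)/def2-SVP in the gas phase, in free energy (low modes after Grimme, 1 atm), above the separated molecules. Now take the molar standard state. The harmonic treatment gives a 21.4 kcal/mol barrier at ωB97M-V/def2-TZVP//B3LYP-D3(BJ)/def2-SVP in the gas phase, in free energy (harmonic, 1 M), above the separated molecules, and the Grimme treatment gives a 22.2 kcal/mol barrier at ωB97M-V/def2-TZVP//B3LYP-D3(BJ)/def2-SVP in the gas phase, in free energy (low modes after Grimme, 1 M), above the separated molecules.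

Up to here every count began at the separated molecules. The two partners also form a complex at the reactant end of the path, and that minimum is a starting point of its own. Counted from it, the step has a 16.1 kcal/mol barrier at ωB97M-V/def2-TZVP//B3LYP-D3(BJ)/def2-SVP in the gas phase, in electronic energy, above the complex of the two partners. The enthalpy count from the same complex comes to a 15.1 kcal/mol barrier at ωB97M-V/def2-TZVP//B3LYP-D3(BJ)/def2-SVP in the gas phase, in enthalpy, above the complex of the two partners. A free-energy count from there at the molar standard state comes to an 18.7 kcal/mol barrier at ωB97M-V/def2-TZVP//B3LYP-D3(BJ)/def2-SVP in the gas phase, in free energy (harmonic, 1 M), above the complex of the two partners. How far apart do the two starting points lie? Counted from the complex of the two partners the barrier in electronic energy at B3LYP-D3(BJ)/def2-SVP in the gas phase is 8.5 kcal/mol higher than counted from the separated molecules. Keep basis-set superposition in mind: with a double-zeta basis, partners that sit close use each other's basis functions, so the complex and the saddle point both come out a few kcal/mol too low relative to the separated molecules.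

Last comes the end of the path, the closed ring on the right of the drawing. The step has a -26.8 kcal/mol reaction energy at B3LYP-D3(BJ)/def2-SVP in the gas phase, in electronic energy, between the minima at the two ends of the path. It also has a -34.6 kcal/mol reaction energy at ωB97M-V/def2-TZVP//B3LYP-D3(BJ)/def2-SVP in the gas phase, in electronic energy, between the minima at the two ends of the path.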